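I start with what is drawn. One partner is `CC[N+:9](=[CH2:1])[O-:4]`. C1 is a bare methylene carbon, double-bonded to N9. N9 bears an ethyl group and the formal positive charge. O4 sits on N9 and bears the formal negative charge. The other partner is `C[C:7]([N+](=O)[O-])=[CH2:2]`. C2 is also a bare methylene end. C7, its neighbour, carries a methyl group and a nitro group.

Now the product, `CC[N:9]1[CH2:1][CH2:2][C@@:7](C)([N+](=O)[O-])[O:4]1`. I see a ring of five atoms as drawn. Two bonds form. C1-C2 is a new bond between the two methylene carbons. O4-C7 is a new bond that puts the oxygen on the carbon with the methyl and nitro groups. C1-N9 drops to a single bond. C2-C7 drops to a single bond. At the saddle point the reacting atoms form a ring of five atoms, and its shape is exo.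

I need energies now, and a convention for them. To fix it: what follows is electronic energy at B3LYP-D3(BJ)/def2-SVP in the gas phase wherever nothing else is named, with each barrier counted from the separated molecules. The saddle point and the minima on both sides were optimised at that level. Every other level is a single point on those structures.

What is open? How much does the barrier differ when I change the level, and which way? I take the shifts before the barriers.

I begin with PBE0-D3(BJ)/def2-SVP: going from B3LYP-D3(BJ)/def2-SVP to PBE0-D3(BJ)/def2-SVP//B3LYP-D3(BJ)/def2-SVP, in electronic energy in the gas phase, lowers the barrier, counted from the separated molecules, by 1.7 kcal/mol. Next I turn to PBE0-D3(BJ)/def2-TZVP: going from B3LYP-D3(BJ)/def2-SVP to PBE0-D3(BJ)/def2-TZVP//B3LYP-D3(BJ)/def2-SVP, in electronic energy in the gas phase, raises the barrier, counted from the separated molecules, by 3.1 kcal/mol. Then ωB97X-D/def2-SVP: going from B3LYP-D3(BJ)/def2-SVP to ωB97X-D/def2-SVP//B3LYP-D3(BJ)/def2-SVP, in electronic energy in the gas phase, raises the barrier, counted from the separated molecules, by 2.4 kcal/mol. Then M06-2X/6-311+G(d,p): going from B3LYP-D3(BJ)/def2-SVP to M06-2X/6-311+G(d,p)//B3LYP-D3(BJ)/def2-SVP, in electronic energy in the gas phase, raises the barrier, counted from the separated molecules, by 4.2 kcal/mol.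

Now the barriers themselves, same order. The geometry's own level yields a 1.9 kcal/mol barrier in electronic energy above the separated molecules at B3LYP-D3(BJ)/def2-SVP in the gas phase. The single point that comes next has a 0.2 kcal/mol barrier in electronic energy above the separated molecules at PBE0-D3(BJ)/def2-SVP//B3LYP-D3(BJ)/def2-SVP in the gas phase. After it I write down a 5.1 kcal/mol barrier in electronic energy above the separated molecules at PBE0-D3(BJ)/def2-TZVP//B3LYP-D3(BJ)/def2-SVP in the gas phase. The fourth entry is a 4.3 kcal/mol barrier in electronic energy above the separated molecules at ωB97X-D/def2-SVP//B3LYP-D3(BJ)/def2-SVP in the gas phase. The fifth is a 6.1 kcal/mol barrier in electronic energy above the separated molecules at M06-2X/6-311+G(d,p)//B3LYP-D3(BJ)/def2-SVP in the gas phase.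

How does the reaction energy come out across these levels? For the optimisation level the calculation finds a reaction energy of -36.0 kcal/mol in electronic energy between the separate, relaxed molecules of the two sides at B3LYP-D3(BJ)/def2-SVP in the gas phase. Then I have a reaction energy of -43.1 kcal/mol in electronic energy between the separate, relaxed molecules of the two sides at PBE0-D3(BJ)/def2-SVP//B3LYP-D3(BJ)/def2-SVP in the gas phase. Beside it stands a reaction energy of -37.2 kcal/mol in electronic energy between the separate, relaxed molecules of the two sides at PBE0-D3(BJ)/def2-TZVP//B3LYP-D3(BJ)/def2-SVP in the gas phase. Then comes a reaction energy of -42.7 kcal/mol in electronic energy between the separate, relaxed molecules of the two sides at ωB97X-D/def2-SVP//B3LYP-D3(BJ)/def2-SVP in the gas phase. I close the list with a reaction energy of -40.8 kcal/mol in electronic energy between the separate, relaxed molecules of the two sides at M06-2X/6-311+G(d,p)//B3LYP-D3(BJ)/def2-SVP in the gas phase.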